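For the step `[CH:9]#[N+:7][NH-:6].C=CC[CH:2]=[CH2:8]>>C=CC[C@@H:2]1[NH:6][N:7]=[CH:9][CH2:8]1`, which bonds change between the labelled atoms, and how high is its barrier?

The ring of reacting atoms at the saddle point has five members, C9, C8, C2, N6 and N7, and every bond that changes lies in it.

As drawn, from left to right, this step is a 1,3-dipolar cycloaddition of a nitrile imine to an alkene.

The three-atom molecule is a chain of C9, N7 and N6. C9 carries one hydrogen and is joined to N7 by a triple bond. N7 bears a positive formal charge and carries no hydrogen. N6 bears a negative formal charge and one hydrogen, and a single bond joins it to N7.

The other molecule is a chain of five carbons with a double bond at each end and one methylene group between them. One of these double bonds reacts: C2-C8. C8 is its terminal carbon, with two hydrogens. C2 carries one hydrogen and an allyl group, made up of the methylene group and the remaining vinyl end, and this group stays as drawn.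

Two bonds form. C9-C8 joins the carbon end of the three-atom chain to the terminal carbon, and N6-C2 joins its nitrogen end to the carbon that bears the allyl group. C8-C2 drops to a single bond. C9-N7, drawn triple in the reactant, is drawn double in the product.

The new structure is a five-membered ring with two adjacent nitrogens. N6 and N7 have lost their formal charges, N6 keeps its hydrogen, and C8 is now a ring methylene group. C2 is a stereocentre, drawn in one configuration.

Counted from the separated molecules; in this class two molecules meet at the saddle point; all at B3LYP-D3(BJ)/def2-SVP in the gas phase, the geometries and harmonic frequencies too.

Vibrations keep half a quantum each even at absolute zero: the zero-point energy; its change on the way to the saddle point goes into the barrier.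

A correction of +1.4 kcal/mol leads from 4.8 kcal/mol in electronic energy to 6.2 kcal/mol with zero-point energy.

In the 176 reactions counted for this class the median correction is +1.4 kcal/mol, four in five from +0.8 kcal/mol to +1.6 kcal/mol.

Adding 1.4 kcal/mol to the electronic barrier of each of these reactions gave the one with zero-point energy to within 0.6 kcal/mol in at least four cases in five: the margin to keep.

Here: 4.8 kcal/mol plus 1.4 kcal/mol makes 6.2 kcal/mol, against 6.2 kcal/mol computed: 0.0 kcal/mol apart, inside the margin.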